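The reactant `N/[CH:3]=[N:9]/[C:7](=O)[CH:8]=O` carries an amino group on C3, which also bears the hydrogen H3 and is doubly bonded to N9. N9 is attached to the carbonyl carbon C7, and C7 is attached to the aldehyde carbon C8. The products as drawn are `[NH2+]=[C-:3][N:9]=[C:7]=O` and formaldehyde, `O=[CH2:8]`. To get there, C8-H3 forms, C3-H3 breaks and C7-C8 breaks. The reacting atoms C3, N9, C7, C8 and H3 form a ring of five atoms at the transition state. C3 gains no new partner for the hydrogen it gives up, and in the drawn product it stands with a formal negative charge beside a positively charged nitrogen.

From the structures alone, the forecaster reasoned that the amino lone pair lends H3 hydridic character and that the aldehyde carbon pulls on it. It reasoned that C3-H3 would therefore stretch before C8-H3 builds up. The forecaster pictured the carbon-carbon cleavage as coming only once the hydrogen had arrived, so that the path would show a shift and then a fragmentation across one saddle. The forecaster argued that making a carbene-like fragment from a neutral conjugated molecule should cost much energy, so that the transition state should come close to the products. The tight ring, the product and the reorganisation of the bonds were expected to make the barrier high.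

Two conventions are needed for the path itself: by bond order is meant the Wiberg bond order in the IAO basis, and energies are given in electronic energy at B3LYP-D3(BJ)/def2-SVP in the gas phase, unless something else is named, and a barrier is counted from the minimum at the reactant end of the path.

The place to look near the reactant end is the link between the two carbonyl carbons, along with the gap between H3 and its destination: at 2% of the stretch of the path in which the bonds change the electronic energy at B3LYP-D3(BJ)/def2-SVP in the gas phase is 15.5 kcal/mol above the minimum at the reactant end of the path, with C8-H3 at 2.16 Å (bond order 0.02), C3-H3 at 1.09 Å (0.89), C7-C8 at 1.72 Å (0.79).

The next question is where the top of the profile lies. On the scale used here, the transition state lies at 55% of the stretch of the path in which the bonds change. As to its character, the blind forecast that the transition state would be late holds: judged by how far the bond changes have come, the transition state is late. The climb to this point comes out as a barrier of 64.6 kcal/mol in electronic energy above the minimum at the reactant end of the path at B3LYP-D3(BJ)/def2-SVP in the gas phase. A single-point evaluation on the same geometry yields a barrier of 68.7 kcal/mol in electronic energy above the minimum at the reactant end of the path at ωB97M-V/def2-TZVP//B3LYP-D3(BJ)/def2-SVP in the gas phase. Concerning the height, the blind forecast of 55.0 kcal/mol for the barrier in electronic energy above the minimum at the reactant end of the path at B3LYP-D3(BJ)/def2-SVP in the gas phase lies 9.6 kcal/mol under the calculated value.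

How do the two bonds to H3 stand relative to each other at the saddle point? In the computed bond orders, C3-H3 and C8-H3 are about equally far along at the transition state. Along the whole stretch, C3-H3 reaches half of its change at 52% of the stretch of the path in which the bonds change, and C8-H3 reaches half of its change at 52% of that stretch. For the carbon-carbon bond, C7-C8 reaches half of its change at 45% of that stretch. The forecast that this bond would break only once the hydrogen had arrived therefore does not hold. On the sequence of the hydrogen's two bonds, the blind forecast that C3-H3 would change before C8-H3 along the path stays open: the calculation does not settle it. The forecast that the path would run in two stages does not hold: the path runs in one stage.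

What remains is the product end, where the thing to inspect is the separation of formaldehyde from the fragment that keeps C3, N9 and C7: at 99% of the stretch of the path in which the bonds change the electronic energy at B3LYP-D3(BJ)/def2-SVP in the gas phase is 50.5 kcal/mol above the minimum at the reactant end of the path, with C8-H3 at 1.12 Å (bond order 0.85), C3-H3 at 1.96 Å (0.08), C7-C8 at 2.61 Å (0.03).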